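We write the step on the board, `CC(=O)/[CH:1]=[S+:7]/[O-:8].CC(C)(C)[C:6]#[CH:2]>>CC(=O)[C@@H:1]1[S:7][O:8][CH:2]=[C:6]1C(C)(C)C`, and the bonds we have to make are C1-C6 and O8-C2. Nothing is drawn as broken outright: C1-S7 drops to a single bond, and C6-C2, drawn triple on the left, stands double on the right. The atoms C1, S7, O8, C2 and C6 make up the five-membered ring of the drawn product. The step drawn here, read from left to right, is a 1,3-dipolar cycloaddition of a sulfine (a thiocarbonyl oxide) to an alkyne. This sulfine has two forms, and this step starts from the one with the larger group on carbon across from the oxygen; its barrier and reaction energy count from that form alone.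

Now to the saddle point of this step. How high is it, what kind of energy do we mean, and from which zero do we count? We need a convention before any number: the level is ωB97M-V/def2-TZVP//B3LYP-D3(BJ)/def2-SVP in the gas phase, the energies are given in electronic energy and a barrier is counted from the separated molecules, unless something else is named. Our reference number for the saddle point is a 23.8 kcal/mol barrier above the separated molecules, in electronic energy at ωB97M-V/def2-TZVP//B3LYP-D3(BJ)/def2-SVP in the gas phase.

Let us walk along the kinds of energy, keeping that zero. The next rung is a 25.1 kcal/mol barrier above the separated molecules, in electronic energy with zero-point energy at ωB97M-V/def2-TZVP//B3LYP-D3(BJ)/def2-SVP in the gas phase. The rung behind it is a 24.5 kcal/mol barrier above the separated molecules, in enthalpy at ωB97M-V/def2-TZVP//B3LYP-D3(BJ)/def2-SVP in the gas phase. Then we reach free energy, where we write a 37.9 kcal/mol barrier above the separated molecules, in free energy (harmonic, 1 atm) at ωB97M-V/def2-TZVP//B3LYP-D3(BJ)/def2-SVP in the gas phase. The low modes get their own treatment next, and the calculation has a 38.4 kcal/mol barrier above the separated molecules, in free energy (low modes after Grimme, 1 atm) at ωB97M-V/def2-TZVP//B3LYP-D3(BJ)/def2-SVP in the gas phase.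

One choice remains on this ladder. A standard state is the reference concentration to which a free energy is tied; for dissolved molecules it is a molar concentration, in place of the pressure of a gas. On that reference, the harmonic treatment gives a 36.1 kcal/mol barrier above the separated molecules, in free energy (harmonic, 1 M) at ωB97M-V/def2-TZVP//B3LYP-D3(BJ)/def2-SVP in the gas phase. With the low modes treated as before, we arrive at a 36.5 kcal/mol barrier above the separated molecules, in free energy (low modes after Grimme, 1 M) at ωB97M-V/def2-TZVP//B3LYP-D3(BJ)/def2-SVP in the gas phase.

Now the zero itself. A second count places the saddle point at a 28.9 kcal/mol barrier above the complex of the two partners, in electronic energy at ωB97M-V/def2-TZVP//B3LYP-D3(BJ)/def2-SVP in the gas phase. The same starting point carries a 31.3 kcal/mol barrier above the complex of the two partners, in free energy (low modes after Grimme, 1 M) at ωB97M-V/def2-TZVP//B3LYP-D3(BJ)/def2-SVP in the gas phase. How far apart do the two zeros lie? Counted from the complex of the two partners the barrier in electronic energy at B3LYP-D3(BJ)/def2-SVP in the gas phase is 7.9 kcal/mol higher than counted from the separated molecules. The depth of the complex is no sharp number here: in a double-zeta basis close partners borrow each other's basis functions, and that lowers both the complex and the transition state by a few kcal/mol against the separated molecules.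

Where does the step lead? The step has a reaction energy of -46.6 kcal/mol between the minima at the two ends of the path, in electronic energy at ωB97M-V/def2-TZVP//B3LYP-D3(BJ)/def2-SVP in the gas phase. The step also has a reaction energy of -55.2 kcal/mol between the minima at the two ends of the path, in electronic energy at B3LYP-D3(BJ)/def2-SVP in the gas phase.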